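Both reactions start from the same azide, `C=C[N:6]=[N+:3]=[N-:9]`, which carries a vinyl group on N6, and they differ in the alkyne. In `C[C:5]#[C:8]C(F)F` the triple bond C5-C8 has a methyl group on C5 and a difluoromethyl group on C8. In `C[C:5]#[C:8]c1ncco1` the methyl group on C5 stays, and C8 bears an oxazol-2-yl group, attached through the ring carbon that stands between the ring oxygen and the ring nitrogen. For the difluoromethyl member the reaction is drawn as `C=C[N:6]=[N+:3]=[N-:9].C[C:5]#[C:8]C(F)F>>C=C[n:6]1[n:3][n:9][c:8](C(F)F)[c:5]1C`, and for the oxazol-2-yl member as `C=C[N:6]=[N+:3]=[N-:9].C[C:5]#[C:8]c1ncco1>>C=C[n:6]1[n:3][n:9][c:8](-c2ncco2)[c:5]1C`. Two bonds form, N6-C5 and N9-C8, and each product holds a triazole ring of five atoms. The group that was changed sits directly on C8, an atom that takes one of the new bonds.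

The forecaster reasoned that the difluoromethyl group would draw density out of the triple bond through the sigma framework and would offer no pi conjugation. It expected the oxazol-2-yl group to withdraw density less strongly by induction. It expected that ring to extend the pi system through the transition state and to delocalize the charge and unpaired character gathering at C8. The forecaster judged that conjugation of this sort would outweigh a moderate inductive effect. It concluded that the oxazol-2-yl member would have the lower barrier, and it guessed a figure for the gap.

The setting, unless another is named: electronic energy, ωB97M-V/def2-TZVP//B3LYP-D3(BJ)/def2-SVP, the gas phase; a barrier is measured from the complex of the two partners. The blind forecast that the oxazol-2-yl member would have the lower barrier does not hold: the barrier in electronic energy above the complex of the two partners at ωB97M-V/def2-TZVP//B3LYP-D3(BJ)/def2-SVP in the gas phase for the difluoromethyl member, 23.4 kcal/mol, is lower than that for the oxazol-2-yl member, 26.4 kcal/mol. For the size of the gap, the blind forecast of 1.5 kcal/mol for the gap by which the oxazol-2-yl member would lie below the other, both barriers taken in electronic energy above the complex of the two partners at ωB97M-V/def2-TZVP//B3LYP-D3(BJ)/def2-SVP in the gas phase, came out 4.5 kcal/mol too large. Between the two alkynes, the barrier in electronic energy above the complex of the two partners at ωB97M-V/def2-TZVP//B3LYP-D3(BJ)/def2-SVP in the gas phase of the oxazol-2-yl member lies 3.0 kcal/mol above that of the difluoromethyl member.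

Now the transition state of each member. By bond order is meant the Wiberg bond order in the IAO basis, by charge the IAO charge, at B3LYP-D3(BJ)/def2-SVP. The varied group stands on C8. The bond to ask about next is N9-C8, with N6-C5 beside it. At the transition state of the difluoromethyl member, N9-C8 and N6-C5 are about equally far along, and at the transition state of the oxazol-2-yl member, N9-C8 and N6-C5 are about equally far along. The transition state is early in both members. The azide end of the bond to C8 is N9, and here the charge on N9 at the transition state of the difluoromethyl member, -0.14 e, is more negative than that at the transition state of the oxazol-2-yl member, -0.11 e. The two members are about the same in the mean share of their change in bond order that the two forming bonds have made, the charge on N6, the charge on C5, the charge on C8 and the synchronicity, all at the transition state.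

The path runs on to the triazole products. At that end, the reaction energy in electronic energy between the minima at the two ends of the path at ωB97M-V/def2-TZVP//B3LYP-D3(BJ)/def2-SVP in the gas phase for the oxazol-2-yl member, -69.0 kcal/mol, is higher than that for the difluoromethyl member, -71.0 kcal/mol. One further pair of barriers comes from the method used for the geometries. The difluoromethyl member has a barrier for the difluoromethyl member of 18.6 kcal/mol in electronic energy above the complex of the two partners at B3LYP-D3(BJ)/def2-SVP in the gas phase. The oxazol-2-yl member has a barrier for the oxazol-2-yl member of 23.1 kcal/mol in electronic energy above the complex of the two partners at B3LYP-D3(BJ)/def2-SVP in the gas phase.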